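A: Read the step as drawn: `[N:2]1([C@@H](c2ncccc2)[C@@H](C(=O)C[C@@H]1c1ncccc1)C(=O)OC)CC=C.[CH2:1]([Br:8])C=C>>[CH2:1](C=C)[N+:2]1([C@@H](c2ncccc2)[C@@H](C(=O)C[C@@H]1c1ccccn1)C(=O)OC)CC=C.[Br-:8]`. N2 sits in the ring of the substrate and bears an allyl group. Each ring carbon next to N2 bears a pyridine ring, and one of these two carbons is joined to the ring carbon with the ester group. In the allyl bromide, C1 bears Br8 and a vinyl group.

B: What changes between the two sides?

A: N2-C1 forms and C1-Br8 breaks. In the product N2 bears four carbons and a formal positive charge, and Br8 stands as bromide.

A: The change drawn is a halide displacement at carbon by a tertiary amine.

B: How high is the saddle point, then? Is that one number or several, and on what does the number hang?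

A: For everything below, energies are gas-phase electronic energy, counted from the separate molecules, unless noted. The source of both energies and geometries is OrbMol v2 (a neural network potential). The saddle point comes out with a barrier of 26.8 kcal/mol in electronic energy above the isolated molecules. The path was traced from a single starting conformer.

B: What does the next kind of energy do to it, and how are the soft vibrations handled?

A: In the treatment of low modes after Grimme, the entropy of each vibration lies between that of a harmonic oscillator and that of a free rotor, closer to the rotor the softer the vibration, while zero-point energy and enthalpy stay harmonic. The same saddle point then carries a barrier of 43.3 kcal/mol in free energy (Grimme's treatment of low modes, at 298 K and 1 atm) above the separated molecules. In free energy, the barrier counted from the separated molecules is 16.5 kcal/mol above its value in electronic energy.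

B: And the zero of the count? Which second one does the calculation offer?

A: Beside the first number stands a barrier of 35.2 kcal/mol in electronic energy above the complex of both partners. The electronic barrier is 8.4 kcal/mol higher from the two partners' complex than from the isolated molecules.

B: And the free energy on that count?

A: That comes to a barrier of 37.2 kcal/mol in free energy above the complex of the two partners. The potential imitates ωB97M-V with def2-TZVPD.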